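`CCC(=O)C[CH2:2][c:7]1[n:5][o:4][c:9](=O)[o:3]1`

A: Start with the groups on the reacting atoms as drawn. C2 is a methylene carbon. One further methylene separates it from a ketone carbonyl that also bears an ethyl group, and the other neighbour of C2 is C7, a carbon of a five-membered ring.

B: What makes up the ring?

A: Going round from C7, the ring atoms are N5, O4, C9 and O3, and O3 closes back onto C7. C7 has a double bond to N5. C9 carries a carbonyl oxygen outside the ring, so C9 is bonded to three oxygens, while C7 has one oxygen and one nitrogen in the ring.

B: Then write the reaction down.

A: Here it is: `CCC(=O)C[CH2:2][c:7]1[n:5][o:4][c:9](=O)[o:3]1>>CCC(=O)C[CH2:2][N:5]=[C:7]=[O:3].O=[C:9]=[O:4]`.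

B: Take the chain end on the right. C2 now stands on N5 and has left C7. So C2-C7 breaks and C2-N5 forms, and the chain passes to the neighbouring ring atom.

A: Now the small product. It is carbon dioxide, made of C9, O4 and the carbonyl oxygen of C9. So N5-O4 breaks, C9-O3 breaks, and the ring opens at those two places. O4-C9 rises to a double bond.

B: And what remains on C7?

A: O3 and N5 remain. C7-O3 rises to a double bond, and the double bond from C7 to N5 stands on both sides of the arrow. The chain therefore ends in an isocyanate group, and the ketone carbonyl keeps all its bonds.

B: That makes one bond forming and three breaking in the same step, with two more reaching double bonds. How high is the barrier to all that?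

A: Each number in a solvent rests on single points at the gas-phase geometries, in electronic energy at B3LYP-D3(BJ)/def2-SVP, and is set against the gas phase; the barrier is counted from the minimum at the reactant end of the path; up to 0.5 kcal/mol counts as about the same.

B: The calculation gives this step a barrier of 38.6 kcal/mol in the gas phase.

A: In the conductor-like model acetonitrile raises the barrier by 1.3 kcal/mol and toluene raises it by 0.6 kcal/mol.

B: In SMD acetonitrile raises the barrier by 1.3 kcal/mol and toluene raises it by 0.7 kcal/mol.

A: For each solvent the two continuum models, the conductor-like one and SMD, give barriers within 0.5 kcal/mol of each other.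

B: The charges are IAO charges.

A: The labelled atoms are the methylene carbon C2 and the ring atoms C7, N5, O4, C9 and O3 as drawn: at them C2-C7, N5-O4 and C9-O3 break, C2-N5 forms, and C7-O3 and O4-C9 each rise to a double bond.

B: The labelled atoms bear 0.35 e more charge, whatever its sign, at the transition state than at the reactant end of the path.

A: In every 100 steps computed alike whose labelled atoms bear over 0.10 e more charge, signs aside, at the transition state, acetonitrile in the conductor-like model lowers the barrier in 64, raises it in 16 and leaves it about the same in 20: this step belongs to the 16 with the higher barrier; in SMD acetonitrile raises this step's barrier.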